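`C[C:3]1=[CH:2][CH:1]=[CH:9]C1.FC[CH:7]=[O:4]`

Reading the drawing first. C3 carries the methyl group and sits in a five-membered ring, at one end of the two conjugated double bonds. The other end, C9, carries a hydrogen and is joined to the ring's methylene carbon. On the other partner, C7 is the aldehyde carbon, double-bonded to O4 and bearing the fluoromethyl group.

Drawn out, the step is `C[C:3]1=[CH:2][CH:1]=[CH:9]C1.FC[CH:7]=[O:4]>>C[C@@:3]12C[C@@H:9]([CH:1]=[CH:2]1)[C@@H:7](CF)[O:4]2`.

The step drawn here, read from left to right, is a hetero-Diels-Alder reaction of a diene with a heterodienophile.

Two bonds form, C9-C7 and C3-O4. C1-C2 rises to a double bond, while C9-C1, C2-C3 and C7-O4 each drop to a single bond. The reacting atoms form a ring of six atoms at the transition state, and the arrangement is endo.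

So how high is the barrier, and where does the step end? The forecaster reasoned that both partners were only weakly activated. It thought an aldehyde a poor partner next to an electron-poor alkene. The forecaster reasoned that the strong carbon-oxygen double bond would push the barrier up. The forecaster argued that the fluoromethyl group would make C7 more electrophilic and trim the barrier a little. For the reaction energy, the forecaster reasoned that two pi bonds were being traded for two new single bonds. It expected the loss of the strong carbonyl pi bond and the bicyclic ether product to hold back the energy released.

Convention for these notes: unless the sentence names something else, read every energy as electronic energy at ωB97M-V/def2-TZVP on geometries from B3LYP-D3(BJ)/def2-SVP in the gas phase and every barrier as measured from the separated molecules.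

Start with the bare electronic energy, where the calculation finds a 13.2 kcal/mol barrier at ωB97M-V/def2-TZVP//B3LYP-D3(BJ)/def2-SVP in the gas phase, in electronic energy, above the separated molecules.

The blind forecast of 25.5 kcal/mol for the barrier in electronic energy above the separated molecules at ωB97M-V/def2-TZVP//B3LYP-D3(BJ)/def2-SVP in the gas phase lies 12.3 kcal/mol over the calculated value.

Now the same saddle point, one kind of energy at a time. Zero-point energy is the vibrational energy that a molecule keeps even in its lowest vibrational state. Adding that term gives a 15.8 kcal/mol barrier at ωB97M-V/def2-TZVP//B3LYP-D3(BJ)/def2-SVP in the gas phase, in electronic energy with zero-point energy, above the separated molecules. Enthalpy comes next, with a 14.7 kcal/mol barrier at ωB97M-V/def2-TZVP//B3LYP-D3(BJ)/def2-SVP in the gas phase, in enthalpy, above the separated molecules. Moving on to free energy, the number to remember is a 29.3 kcal/mol barrier at ωB97M-V/def2-TZVP//B3LYP-D3(BJ)/def2-SVP in the gas phase, in free energy (harmonic, 1 atm), above the separated molecules. Treating the low modes after Grimme gives a 29.4 kcal/mol barrier at ωB97M-V/def2-TZVP//B3LYP-D3(BJ)/def2-SVP in the gas phase, in free energy (low modes after Grimme, 1 atm), above the separated molecules. Switching the standard state brings a 27.4 kcal/mol barrier at ωB97M-V/def2-TZVP//B3LYP-D3(BJ)/def2-SVP in the gas phase, in free energy (harmonic, 1 M), above the separated molecules. With both changes in place, the calculation has a 27.5 kcal/mol barrier at ωB97M-V/def2-TZVP//B3LYP-D3(BJ)/def2-SVP in the gas phase, in free energy (low modes after Grimme, 1 M), above the separated molecules.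

Now where the step leads. The step has a -17.0 kcal/mol reaction energy at ωB97M-V/def2-TZVP//B3LYP-D3(BJ)/def2-SVP in the gas phase, in electronic energy, between the separate, relaxed molecules of the two sides.

The blind forecast of -16.0 kcal/mol for the reaction energy in electronic energy between the separate, relaxed molecules of the two sides at ωB97M-V/def2-TZVP//B3LYP-D3(BJ)/def2-SVP in the gas phase lies 1.0 kcal/mol over the calculated value and counts as a hit.

The path shows a -11.2 kcal/mol reaction energy at ωB97M-V/def2-TZVP//B3LYP-D3(BJ)/def2-SVP in the gas phase, in electronic energy, between the minima at the two ends of the path. The same path also has a -6.6 kcal/mol reaction energy at B3LYP-D3(BJ)/def2-SVP in the gas phase, in electronic energy, between the minima at the two ends of the path.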